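`CC[S:9]C.Fc1cc(F)cc([C:6](=[O:4])[O:5][OH:3])c1`

Groups at the reacting atoms, as drawn: S9 carries one methyl and one ethyl group and nothing else. In the other molecule, C6 holds O4 by a double bond and O5 by a single bond, O5 is singly bonded to O3, and O3 ends in H3. C6 also sits on a benzene ring, and that ring carries two fluorine atoms, meta to each other and each meta to the ring carbon bearing C6. The sulfide is `CCSC` and the peracid is `O=C(OO)c1cc(F)cc(F)c1`. The reaction as drawn: `CC[S:9]C.Fc1cc(F)cc([C:6](=[O:4])[O:5][OH:3])c1>>CC[S@:9](C)=[O:3].Fc1cc(F)cc([C:6]([OH:4])=[O:5])c1`. The step drawn here, read from left to right, is an oxidation of a sulfide or thiophene at sulfur by a peracid.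

Now the bonds between named atoms: two form, two break, and two between C6 and its oxygens change order. The S9-O3 bond forms, so O3 passes from the peracid to the sulfur. O3-O5 breaks, which takes O3 away from the oxygen it was joined to, and O3-H3 breaks as well. The H3-O4 bond forms, so the hydrogen is now on the oxygen that was the carbonyl oxygen. At C6 the two oxygens trade roles: C6-O4 drops to a single bond and O5-C6 rises to a double bond. The bonds to the methyl group, the ethyl group, the ring and the fluorine atoms stay as drawn. New in the products: `CC[S@:9](C)=[O:3]` has S9 bearing O3 by a double bond, drawn with a defined configuration at sulfur, and `O=C(O)c1cc(F)cc(F)c1` has a carboxylic acid group on the ring.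

On geometries from B3LYP-D3(BJ)/def2-SVP throughout: electronic energies in the gas phase, with barriers from the complex of the two partners. Counted from the separated molecules this step's barrier at B3LYP-D3(BJ)/def2-SVP is 1.5 kcal/mol: the two first bind to a complex 11.1 kcal/mol below them, and it is from that complex that the climb to the saddle point starts; so the barriers here count from it. The depth of the complex is no sharp number here: in a double-zeta basis close partners borrow each other's basis functions, and that lowers both the complex and the transition state by a few kcal/mol against the separated molecules. At B3LYP-D3(BJ)/def2-SVP this step's barrier is 12.6 kcal/mol, at ωB97M-V/def2-TZVP 18.7 kcal/mol: a move by +6.1 kcal/mol. Its class, 75 steps computed alike, has a median of +6.7 kcal/mol for that change, with eight of ten from +6.0 kcal/mol to +8.0 kcal/mol: this step lies inside that span. For a next step of this class computed alike: add the class's median to the barrier at B3LYP-D3(BJ)/def2-SVP and allow for 1.3 kcal/mol: in eight of ten or more of these steps the sum lay that near the barrier at ωB97M-V/def2-TZVP. On this step itself 12.6 kcal/mol with the median added gives 19.3 kcal/mol, 0.6 kcal/mol from the 18.7 kcal/mol at ωB97M-V/def2-TZVP: within that allowance; without the median added the miss is 6.1 kcal/mol; this step is one of the 75 steps counted.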